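Which groups sit on or next to the reacting atoms in `C[N+:5](=[CH2:10])[CH-:9]/[CH:6]=[C:2](/Cl)[CH3:1]>>C[N:5]([CH3:10])/[CH:9]=[CH:6]\[C:2](Cl)=[CH2:1]`? Chlorine stands on C2, next to the methyl carbon C1, and a methyl group stands on N5, next to the methylene carbon C10.

As drawn, from left to right, this step is a [1,6] shift of hydrogen from a methyl group, cis to the dipole on the far carbon of the vinyl group, to the methylene end of a vinyl azomethine ylide, giving an N-methyl-1-aminodiene.

What is each molecule? The reactant is a single molecule with a formal positive charge on N5 and a formal negative charge on C9. The product is an uncharged diene, with C10 as a second methyl carbon on N5 and C1 as a methylene end on C2.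

Which bonds to hydrogen change? One bond forms, H1-C10, and one breaks, H1-C1.

What becomes of the bonds between the other atoms? C1-C2 rises to a double bond, and C6-C9 rises to a double bond. C2-C6 drops to a single bond, and N5-C10 drops to a single bond.

The level is B3LYP-D3(BJ)/def2-SVP in the gas phase, for geometries and harmonic frequencies too; the class is one in which one molecule becomes another; a reaction energy here is the product side's energy less the reactant side's, taken between the reactant and the product, each at its lowest located minimum; each species counts as an ideal gas at 1 atm, 298.15 K; what is called the entropy term is minus the temperature times the change of entropy: plus where entropy is lost, minus where it is gained.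

This step's reaction energy: -19.0 kcal/mol in electronic energy, -17.8 kcal/mol in free energy; the correction is +1.2 kcal/mol.

The number of molecules stays the same, so translation and nearly all rotation carry over: the entropy term alone comes to +0.7 kcal/mol; beside the entropy term stands +0.5 kcal/mol of zero-point energy and thermal enthalpy.

Across all classes, over 17,607 computed steps in which one molecule becomes another (none larger than 26 non-hydrogen atoms), the median correction is +0.1 kcal/mol, four in five from -1.6 kcal/mol to +3.1 kcal/mol; a step of an unknown class can go by the rule by the count of molecules: its electronic reaction energy alone, with a margin of 3.0 kcal/mol.

In this one class 127 steps are counted: median correction +1.4 kcal/mol, four fifths of them between +0.3 kcal/mol and +2.5 kcal/mol; this step's own correction lies inside that range.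

Knowing the class sharpens the estimate: add 1.4 kcal/mol to the electronic reaction energy of a further step to reach the one in free energy, margin 1.1 kcal/mol, that range's farthest reach from its median, which covers at least four in five of the counted steps; such a margin covers the correction alone and says nothing of how accurate either reaction energy is; a class whose margin is over half of its median (1.1 kcal/mol on 1.4 kcal/mol) settles the correction's sign in four cases of five and leaves its size between +0.3 kcal/mol and +2.5 kcal/mol: the sign carries over, the amount does not.

This step by the count of molecules: -19.0 kcal/mol unchanged, against -17.8 kcal/mol from the calculation, a gap of 1.2 kcal/mol, inside the count's margin of 3.0 kcal/mol.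

The class's rule yields -19.0 kcal/mol plus 1.4 kcal/mol, that is -17.6 kcal/mol, and leaves 0.2 kcal/mol to the computed -17.8 kcal/mol: inside the class's margin of 1.1 kcal/mol; on this step the class's rule is the closer of the two.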